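Two bonds are at stake, and here they are on the board: `Cc1ccc[n:9]c1.C[CH:6](C)[Cl:1]>>Cc1ccc[n+:9]([CH:6](C)C)c1.[Cl-:1]`. N9-C6 forms and C6-Cl1 breaks, so N9 ends up with a formal positive charge and Cl1 leaves as chloride. C6 carries two methyl groups, and the ring of `Cc1cccnc1` has six atoms and one methyl group. As drawn, from left to right, this step is a Menshutkin-type alkylation of an azine at nitrogen by an alkyl halide.

Several numbers can stand for the one saddle point of this step, all of them correct. How high is it? In which kind of energy do we state that height? From which starting point do we count it?

We fix our terms on the board: barriers are counted from the separated molecules; unless something else is named they are given in electronic energy, in a conductor-like polarizable continuum model of acetonitrile, at ωB97M-V/def2-TZVP//B3LYP-D3(BJ)/ma-def2-SVP (with p functions on hydrogen); the geometries were optimised in that medium too. For this step the calculation gives a barrier of 20.8 kcal/mol in electronic energy above the separated molecules at ωB97M-V/def2-TZVP//B3LYP-D3(BJ)/ma-def2-SVP (with p functions on hydrogen) in a conductor-like polarizable continuum model of acetonitrile. That is the bare electronic figure, and we now walk through the kinds of energy one at a time.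

What do we write once zero-point energy enters? We write a barrier of 20.6 kcal/mol in electronic energy with zero-point energy above the separated molecules at ωB97M-V/def2-TZVP//B3LYP-D3(BJ)/ma-def2-SVP (with p functions on hydrogen) in a conductor-like polarizable continuum model of acetonitrile. Now enthalpy. Here we have a barrier of 21.1 kcal/mol in enthalpy above the separated molecules at ωB97M-V/def2-TZVP//B3LYP-D3(BJ)/ma-def2-SVP (with p functions on hydrogen) in a conductor-like polarizable continuum model of acetonitrile.

The free energy of activation is the difference in free energy between the saddle point and its starting point, the quantity that transition state theory places in the exponent of a rate constant. For this saddle point the calculation reports a barrier of 30.9 kcal/mol in free energy (harmonic, 1 atm) above the separated molecules at ωB97M-V/def2-TZVP//B3LYP-D3(BJ)/ma-def2-SVP (with p functions on hydrogen) in a conductor-like polarizable continuum model of acetonitrile. What about the low modes? They bring us to a barrier of 32.3 kcal/mol in free energy (low modes after Grimme, 1 atm) above the separated molecules at ωB97M-V/def2-TZVP//B3LYP-D3(BJ)/ma-def2-SVP (with p functions on hydrogen) in a conductor-like polarizable continuum model of acetonitrile. And the standard state? The harmonic treatment now shows a barrier of 29.0 kcal/mol in free energy (harmonic, 1 M) above the separated molecules at ωB97M-V/def2-TZVP//B3LYP-D3(BJ)/ma-def2-SVP (with p functions on hydrogen) in a conductor-like polarizable continuum model of acetonitrile. With the low modes treated as before, we end on a barrier of 30.4 kcal/mol in free energy (low modes after Grimme, 1 M) above the separated molecules at ωB97M-V/def2-TZVP//B3LYP-D3(BJ)/ma-def2-SVP (with p functions on hydrogen) in a conductor-like polarizable continuum model of acetonitrile.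

So far every number counts from the separated molecules. The two partners also form a complex, and this minimum at the reactant end of the path is a second starting point. Taken from there, the calculation shows a barrier of 24.7 kcal/mol in electronic energy above the complex of the two partners at ωB97M-V/def2-TZVP//B3LYP-D3(BJ)/ma-def2-SVP (with p functions on hydrogen) in a conductor-like polarizable continuum model of acetonitrile. What does the free energy look like from this minimum? We find a barrier of 24.1 kcal/mol in free energy (low modes after Grimme, 1 M) above the complex of the two partners at ωB97M-V/def2-TZVP//B3LYP-D3(BJ)/ma-def2-SVP (with p functions on hydrogen) in a conductor-like polarizable continuum model of acetonitrile. How far apart do the two zeros lie? Counted from the complex of the two partners the barrier in electronic energy at B3LYP-D3(BJ)/ma-def2-SVP (with p functions on hydrogen) in a conductor-like polarizable continuum model of acetonitrile is 4.7 kcal/mol higher than counted from the separated molecules. One caution: in a basis of this size each partner borrows the other's basis functions once the two are close, which lowers the complex and the transition state by a few kcal/mol against the separated molecules (basis-set superposition).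

The path ends with a reaction energy of -22.4 kcal/mol in electronic energy between the minima at the two ends of the path at B3LYP-D3(BJ)/ma-def2-SVP (with p functions on hydrogen) in a conductor-like polarizable continuum model of acetonitrile. We also write a reaction energy of -14.9 kcal/mol in electronic energy between the minima at the two ends of the path at ωB97M-V/def2-TZVP//B3LYP-D3(BJ)/ma-def2-SVP (with p functions on hydrogen) in a conductor-like polarizable continuum model of acetonitrile.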